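`CC(C)[C:3](C)=[C:1]=O.CO[C:2](C)=[C:9]=O`

Bonds to make: C3-C9 and C1-C2, in this reaction as drawn: `CC(C)[C:3](C)=[C:1]=O.CO[C:2](C)=[C:9]=O>>CO[C@:2]1(C)[C:1](=O)[C@:3](C)(C(C)C)[C:9]1=O`. As drawn, from left to right, this step is a [2+2] cycloaddition of two ketenes to a cyclobutane-1,3-dione. Left side, two ketenes. One is `C[C:3](=[C:1]=O)C(C)C`: C3 carries a methyl group and an isopropyl group and is double-bonded to C1, and C1 is double-bonded to its oxygen. The other is `CO[C:2](C)=[C:9]=O`: C2 carries a methyl group and a methoxy group and is double-bonded to C9, and C9 is double-bonded to its oxygen. Right side, one molecule: `CO[C@:2]1(C)[C:1](=O)[C@:3](C)(C(C)C)[C:9]1=O`. Its ring runs C2, C1, C3, C9 and back to C2. New on the product side: C3-C9, joining the substituted carbon of one ketene to the carbonyl carbon of the other, and C1-C2, joining the other two carbons the opposite way round. Nothing breaks outright as drawn: C3-C1 drops to a single bond, and C2-C9 drops to a single bond. C1 and C9 are the two ketone carbons, facing each other across the ring. C2 and C3 are the other pair across the ring, and the drawing gives each of them a defined configuration. None of the four ring carbons carries a hydrogen. A reaction energy is the difference between the separate, relaxed molecules of the two sides; both levels are run on one set of geometries, from B3LYP-D3(BJ)/def2-SVP; electronic energies in the gas phase are used throughout. The reaction energy of this step is -37.3 kcal/mol at B3LYP-D3(BJ)/def2-SVP, -29.5 kcal/mol at B3LYP-D3(BJ)/def2-TZVP; that is a shift of +7.8 kcal/mol. Within the class, over 52 counted steps, the median shift is +6.9 kcal/mol, with eight of ten between +6.0 kcal/mol and +8.0 kcal/mol; not among those counted, this step lies inside that span. With a further step of this class in hand, the class's rule gives its reaction energy at B3LYP-D3(BJ)/def2-TZVP as the one at B3LYP-D3(BJ)/def2-SVP plus 6.9 kcal/mol, allowing 1.1 kcal/mol, that span's farthest reach from its median; such a margin covers the move from one level to the other and says nothing of the error left at the second. On this step: -37.3 kcal/mol plus 6.9 kcal/mol gives -30.4 kcal/mol, where B3LYP-D3(BJ)/def2-TZVP gives -29.5 kcal/mol; 0.9 kcal/mol apart, inside the margin. With the geometries unchanged, a better level, ωB97M-V/def2-TZVP, gives this step a reaction energy of -38.0 kcal/mol.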